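Hydrazine `NN` meets the vinyl imine `[H]/N=C\C=C` in the step `[H]/N=[CH:1]\[CH:2]=C.N[NH2:3]>>C=[CH2:2].[H]/N=[CH:1]\[NH:3]N`. How high is the barrier, and what is the reaction energy?

The RGD1 data set gives the saddle point and the energies: electronic energies at B3LYP-D3/TZVP in the gas phase, each side as the set optimised it, each molecule on its own. Ours, on the set's geometries, are the bond orders (Wiberg, IAO basis) and the IAO charges, at B3LYP-D3(BJ)/def2-SVP. The set assigned the saddle point to this reaction with a trained classifier, and it reports no path followed from it at a DFT level.

Which bonds change? In the reactants H3 sits on N3 of hydrazine, and C1, the imine carbon, carries the vinyl carbon C2. In the products N3 is bonded to C1 and the former H3 to C2. So N3-C1 and H3-C2 are the new bonds, while N3-H3 and C1-C2 are lost. The products are `C=C` and `[H]/N=C\NN`.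

What kind of transition state is this? N3, C1, C2 and H3 close a ring of four atoms. The forecaster reasoned that so small a ring would give poor overlap at the bridging hydrogen and should make the exchange costly. It reasoned that C2 could take up electron density as the vinyl group departs, and that the lone pair of N3 could be accepted at C1, so the cost should be softened. The forecaster thought that the stability of the products would do nothing much for the barrier.

How high is the climb? The calculation gives a 73.1 kcal/mol barrier above the separate reactants. On this height: the blind forecast of 55.0 kcal/mol for the barrier was 18.1 kcal/mol too low. The calculation also gives a -5.3 kcal/mol reaction energy. For the back reaction it gives a 78.4 kcal/mol reverse barrier above the separate products.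

What does the ring look like at the saddle point? The forecaster expected a well stretched carbon-carbon bond and a hydrogen sitting about equally between N3 and C2. The calculation gives lengths of 1.84 Å for H3-C2 and 1.55 Å for N3-C1 and 1.07 Å for N3-H3 and 2.36 Å for C1-C2 at the transition state. On the carbon-hydrogen contact: the forecast of 1.50 Å for H3-C2 was 0.34 Å too short. On the carbon-carbon separation: the forecast of 2.05 Å for C1-C2 was 0.31 Å too short.

How far has each bond come? In bond order, N3-C1 stands at 69% of its change in bond order, and N3-H3 stands at 26% of its change in bond order. Likewise C1-C2 stands at 75% of its change in bond order, and H3-C2 stands at 16% of its change in bond order. The charges include a charge of -0.51 e on C2 and a charge of 0.30 e on H3.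

The answer: a barrier of 73.1 kcal/mol above the separate reactants at B3LYP-D3/TZVP; a reaction energy of -5.3 kcal/mol at B3LYP-D3/TZVP.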